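Which bonds change between the two sides of `CC(C)(C)[C:3](=[CH2:5])[CH2:1][O:4][C:2](C)=[S:9]>>CC(C)(C)[C:3]([CH2:5][S:9][C:2](C)=[O:4])=[CH2:1]`?

S9-C5 forms and O4-C1 breaks. The step drawn here, read from left to right, is a [3,3] rearrangement of an O-allylic thiono compound to the S-allylic thiolo compound, drawn as one step. One molecule stands on each side of the arrow. On the left it is a thiono ester: O4 is the single-bonded oxygen between C2 and the allylic carbon C1, and S9 is the double-bonded sulfur on C2. On the right it is a thiolo ester: S9 is the single-bonded sulfur between C2 and the allylic carbon C5, and O4 is the double-bonded oxygen on C2. The two heteroatoms have traded roles on C2, where S9-C2 drops to a single bond and C2-O4 rises to a double bond. In the three-carbon unit, C3-C5 drops to a single bond and C1-C3 rises to a double bond. At the transition state the reacting atoms form a ring of six atoms, in the boat shape. As for what sits at these atoms, C3 carries the tert-butyl group and C2 carries a methyl group, while C1 and C5 each carry two hydrogens.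

The class is one in which one molecule becomes another; everything here is at B3LYP-D3(BJ)/def2-SVP in the gas phase, the geometries and harmonic frequencies too; each reaction energy is the difference between the reactant and the product, each at its lowest located minimum: what the product side has, less what the reactant side has; free energies are for ideal gases at 298.15 K, each species at 1 atm. This step has an electronic reaction energy of -11.8 kcal/mol; in free energy it stands at -12.5 kcal/mol: a correction of -0.7 kcal/mol. Taking every class together, over 14,077 computed steps in which one molecule becomes another, none larger than 26 non-hydrogen atoms, the median of the corrections is 0.0 kcal/mol and four in five fall between -1.7 kcal/mol and +2.8 kcal/mol; for a step whose class is not counted, that gives: the electronic reaction energy as it stands, margin 2.8 kcal/mol. The 344 steps counted for this class have their median correction at -1.0 kcal/mol, and four in five of the corrections lie between -1.8 kcal/mol and -0.2 kcal/mol; this step lies inside that range. For a further step of the class: take 1.0 kcal/mol off its electronic reaction energy to obtain the one in free energy; margin 0.8 kcal/mol, that range's farthest reach from its median; the two margins come from how far the corrections scatter; the error of the level itself is in neither. Here the rule by the count of molecules leaves -11.8 kcal/mol as it stands, and the calculation gives -12.5 kcal/mol: a gap of 0.7 kcal/mol, inside that rule's margin of 2.8 kcal/mol. With the class's median instead, -11.8 kcal/mol less 1.0 kcal/mol makes -12.8 kcal/mol, 0.3 kcal/mol away from the computed -12.5 kcal/mol, inside the class's margin of 0.8 kcal/mol; the nearer estimate is the class's.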